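What does it cost to run this step, `C[C@@:8]1(C2CC2)[CH:3]=[CH:1][CH2:7][S:5]1(=O)=O>>C/[C:8](C1CC1)=[CH:3]\[CH:1]=[CH2:7].O=[S:5]=O`, and how do the two breaking bonds look at the top of the climb? Good question, so let us take it slowly and start from the drawing alone.

Seeing only these structures, the forecaster thought that both carbon-sulfur bonds would lengthen in one motion and that the carbon framework would open into a diene. The step drawn here, read from left to right, is a cheletropic loss of sulfur dioxide from a 3-sulfolene to a diene.

Now read the drawing with me. The reactant is a five-membered ring with one sulfur in it. Go round that ring from the sulfur: S5, C8, C3, C1, C7, and back to S5. C8 carries a methyl group and a cyclopropyl group, C7 is a plain methylene, and S5 carries two oxygens. C3 and C1 are joined by the double bond of the ring. On the right of the arrow, C8-S5 and C7-S5 break and the sulfur leaves with its two oxygens. C8-C3 rises to a double bond, C1-C7 rises to a double bond, and C3-C1 drops to a single bond.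

With those differences between the two ring ends in view, here is the reasoning that came next. The forecaster reasoned that the methyl and cyclopropyl groups would stabilise positive or radical character at C8. It expected no such help at C7. The forecaster concluded that both bonds should be stretched at the top and that C8-S5 should be the longer of the two. It reasoned that the same groups at C8 should pull the barrier down relative to a ring without them. The forecaster judged that both bonds would be partly broken and the diene partly formed, so the transition state should sit centrally between the two ends.

Let us now go to the calculation and take one item at a time. Keep one convention in mind for all the energies: barriers are counted from the minimum at the reactant end of the path; unless something else is named they are given in electronic energy, in the gas phase, at ωB97X-D/def2-TZVP//B3LYP-D3(BJ)/def2-SVP. We begin with the energy balance of the whole step, which the calculation puts at a 10.0 kcal/mol reaction energy in electronic energy between the minima at the two ends of the path at ωB97X-D/def2-TZVP//B3LYP-D3(BJ)/def2-SVP in the gas phase. Then comes the climb itself. The computed answer is a barrier of 31.9 kcal/mol in electronic energy above the minimum at the reactant end of the path at ωB97X-D/def2-TZVP//B3LYP-D3(BJ)/def2-SVP in the gas phase. The blind forecast of 31.0 kcal/mol for the barrier in electronic energy above the minimum at the reactant end of the path at ωB97X-D/def2-TZVP//B3LYP-D3(BJ)/def2-SVP in the gas phase came out 0.9 kcal/mol too low, which counts as a hit.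

The next question is the shape of the path. The path has a single stage. The motion that crosses the barrier has a single imaginary frequency of 310i cm-1. How the stretching divides between the two bonds comes next. C8-S5 makes up 30% of the stretching of the two breaking bonds in the imaginary mode, and C7-S5 makes up 70% of the stretching of the two breaking bonds in the imaginary mode.

Now the lengths, one bond at a time. For C8-S5, the optimised structures give a C8-S5 distance of 1.89 Å at the reactant end of the path and a C8-S5 distance of 2.45 Å at the transition state. The forecast of 2.55 Å for C8-S5 came out 0.10 Å too long, which counts as a hit. Over at the methylene end, the same two structures have a C7-S5 distance of 1.84 Å at the reactant end of the path and a C7-S5 distance of 2.27 Å at the transition state. The forecast of 2.30 Å for C7-S5 came out 0.03 Å too long, which counts as a hit.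

Lengths are one measure, and electrons give us another. Here one more convention is needed: by bond order is meant the Wiberg bond order in the IAO basis, by charge the IAO charge, at B3LYP-D3(BJ)/def2-SVP. The two bonds to sulfur stand at a C8-S5 bond order of 0.27 at the transition state and a C7-S5 bond order of 0.37. The sulfur itself appears as S5 with a charge of 1.87 e at the reactant end of the path and as S5 with a charge of 1.47 e at the transition state. Along the four carbons, the calculation finds a C8-C3 bond order of 1.34, a C1-C7 bond order of 1.36 and a C3-C1 bond order of 1.51.

Last comes the question of where the transition state sits on the path. C8-S5 has made 64% of its change in bond order, and C7-S5 has made 51% of its change in bond order. On average the two breaking bonds stand at 57% of their change in bond order, with a synchronicity of 0.89 at the transition state for the step. The blind forecast that the transition state would be central holds: this is a central transition state.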